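Look at the drawing before anything else: `[CH:4]#[N+:8][NH-:9].COC(=O)c1ccc([C:5]#[CH:6])cc1>>COC(=O)c1ccc(-[c:5]2[cH:4][n:8][nH:9][cH:6]2)cc1`. C5 is the internal alkyne carbon and bears the ring that varies, here the 4-(methoxycarbonyl)phenyl group. C6 is the terminal alkyne carbon and bears a hydrogen. The other reactant, `[CH:4]#[N+:8][NH-:9]`, is the same in all five members: C4 at one end with a hydrogen, N8 in the middle with the formal plus charge, N9 at the other end with a hydrogen and the formal minus charge. So nothing varies on C4, N8, N9 or C6; the one change sits directly on a reacting atom, C5.

Two bonds form, C4-C5 and N9-C6, and the reacting atoms make a ring of five at the transition state. Each new bond pairs one end of the small reactant with one alkyne carbon. C4-N8 and C5-C6 are drawn triple in the reactants and stand as ring bonds in the product `COC(=O)c1ccc(-[c:5]2[cH:4][n:8][nH:9][cH:6]2)cc1`. That ring runs C5, C4, N8, N9, C6 and back to C5, with the hydrogen still on N9. The varied ring stays on C5, with C4 and C6 as its neighbours in the new ring.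

Now what differs. Three members put a six-membered carbon ring on C5 with a substituent para to the alkyne: the 4-(methoxycarbonyl)phenyl member `[CH:6]#[C:5]c1ccc(C(=O)OC)cc1`, the 4-acetylphenyl member `[CH:6]#[C:5]c1ccc(C(C)=O)cc1` and the 4-bromophenyl member `[CH:6]#[C:5]c1ccc(Br)cc1`. The first two carry a carbonyl group at that para position, an ester and a ketone; the third carries bromine. The 4-pyridyl member `[CH:6]#[C:5]c1ccncc1` also has a six-membered ring, with a ring nitrogen at the para position itself. The oxazol-2-yl member `[CH:6]#[C:5]c1ncco1` stands apart by its five-membered ring, joined to C5 through the carbon between the ring oxygen and the ring nitrogen.

What would a forecaster make of this from the drawings alone? The forecaster reasoned that the small reactant would supply a high-lying filled orbital and that the alkyne would supply the low-lying empty one. It reasoned that a ring pulling electron density out of the alkyne would lower that empty orbital. It expected a lower barrier for a stronger pull. The forecaster judged that the oxazol-2-yl group would withdraw most and give the lowest barrier. The 4-pyridyl group should come next, with its ring nitrogen in conjugation with the alkyne. The forecaster thought that the ketone would be a somewhat stronger acceptor than the ester because the ester oxygen would donate back into its carbonyl. That should put the 4-acetylphenyl member below the 4-(methoxycarbonyl)phenyl member. The bromine should withdraw only weakly, and the forecaster expected that the 4-bromophenyl member would have the highest barrier.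

Time for energies. Unless the sentence names something else, read every energy as electronic energy at ωB97M-V/def2-TZVP on geometries from B3LYP-D3(BJ)/def2-SVP in the gas phase and every barrier as measured from the separated molecules. The sequence of the five: the blind forecast that the barriers would rise in the order the oxazol-2-yl member, the 4-pyridyl member, the 4-acetylphenyl member, the 4-(methoxycarbonyl)phenyl member and the 4-bromophenyl member holds as far as the calculation tells them apart: in rising order of the barrier in electronic energy above the separated molecules at ωB97M-V/def2-TZVP//B3LYP-D3(BJ)/def2-SVP in the gas phase: the oxazol-2-yl member, 4.8 kcal/mol; the 4-pyridyl member, 8.7 kcal/mol, and the 4-(methoxycarbonyl)phenyl member, 9.3 kcal/mol, and the 4-acetylphenyl member, 9.3 kcal/mol, and the 4-bromophenyl member, 9.6 kcal/mol, about the same. The spread comes to a range of 4.8 kcal/mol between the lowest and the highest value of the barrier in electronic energy above the separated molecules at ωB97M-V/def2-TZVP//B3LYP-D3(BJ)/def2-SVP in the gas phase in the series. Beside it stands a range of 4.6 kcal/mol between the lowest and the highest value of the barrier in electronic energy above the separated molecules at B3LYP-D3(BJ)/def2-SVP in the gas phase in the series.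

What else moves from member to member? One quantity at a time, reaction energy first. In rising order of the reaction energy in electronic energy between the separate, relaxed molecules of the two sides at ωB97M-V/def2-TZVP//B3LYP-D3(BJ)/def2-SVP in the gas phase: the oxazol-2-yl member, -117.0 kcal/mol; the 4-pyridyl member, -111.6 kcal/mol, and the 4-(methoxycarbonyl)phenyl member, -111.0 kcal/mol, and the 4-acetylphenyl member, -111.0 kcal/mol, and the 4-bromophenyl member, -110.6 kcal/mol, about the same.

Then the saddle point itself. For this part, charges are IAO charges and bond orders are Wiberg bond orders in the IAO basis, at B3LYP-D3(BJ)/def2-SVP. Along the path, the transition state is early in all five members.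

Next the two forming bonds, one ring type at a time. On the five-membered ring, the optimised structure has lengths of 2.35 Å for C4-C5 and 2.44 Å for N9-C6 at the transition state of the oxazol-2-yl member. C4-C5 and N9-C6 are about equally far along at the transition state of the oxazol-2-yl member. Turning to the three para-substituted phenyl members, the computed structures have lengths of 2.36 Å for C4-C5 and 2.34 Å for N9-C6 at the transition state of the 4-(methoxycarbonyl)phenyl member, lengths of 2.38 Å for C4-C5 and 2.29 Å for N9-C6 at the transition state of the 4-acetylphenyl member and lengths of 2.34 Å for C4-C5 and 2.36 Å for N9-C6 at the transition state of the 4-bromophenyl member. At the transition state of the 4-(methoxycarbonyl)phenyl member, C4-C5 and N9-C6 are about equally far along, and at the transition state of the 4-bromophenyl member, C4-C5 and N9-C6 are about equally far along. The 4-pyridyl saddle point has lengths of 2.37 Å for C4-C5 and 2.32 Å for N9-C6 at the transition state of the 4-pyridyl member, and N9-C6 and C4-C5 are about equally far along at the transition state of the 4-pyridyl member.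

Charges now, beginning at the atom that carries the varied ring. In rising order of the charge on C5 at the transition state: the oxazol-2-yl member, -0.09 e; the 4-(methoxycarbonyl)phenyl member, -0.06 e, and the 4-acetylphenyl member, -0.06 e, and the 4-bromophenyl member, -0.06 e, and the 4-pyridyl member, -0.06 e, about the same. On the nitrogen end of the small reactant, the calculation puts a charge of -0.37 e on N9 at the transition state of the oxazol-2-yl member, beside a charge of -0.34 e on N9 at the transition state of the 4-pyridyl member and a charge of -0.35 e on N9 at the transition state of the 4-bromophenyl member. At the carbon end, the computed structures carry a charge of -0.11 e on C4 at the transition state of the oxazol-2-yl member and a charge of -0.13 e on C4 at the transition state of the 4-acetylphenyl member.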